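What has to happen to the bonds in `CO[C@@]1(C)C[C@H:8]2[N:7]=[N:1][C@@H:9]1[CH:5]=[N:4]2>>CO[C@@]1(C)C[CH:8]=[N:4][CH:5]=[CH:9]1.[N:1]#[N:7]`, and what barrier should I allow for a step of this kind?

Two bonds have to break, C9-N1 and N7-C8, and the bonds to be made are second or third links between atoms already joined. As drawn, from left to right, this step is a retro-Diels-Alder loss of dinitrogen from the bicyclic adduct of an azine and an alkene. Take the reactant as a bicycle whose bridgehead carbons, C8 and C9, each bear one hydrogen and are linked by three bridges of two atoms. One bridge is N7 and N1, joined by a double bond. The second is N4 and C5, also joined by a double bond, with N4 on C8 and C5 on C9. The third is saturated: a methylene group on C8 and, on C9, a quaternary carbon bearing a methoxy group and a methyl group. Once the two bonds have broken, N1-N7 rises to a triple bond and leaves as dinitrogen. In the six-membered ring that stays, with N4 as its one nitrogen, C8-N4 rises to a double bond, N4-C5 drops to a single bond, and C9-C5 rises to a double bond.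

Gas phase, electronic energies, barriers from the reactant at its lowest located minimum; the geometries come from B3LYP-D3(BJ)/def2-SVP. At B3LYP-D3(BJ)/def2-SVP this step's barrier is 7.4 kcal/mol, at ωB97M-V/def2-TZVP 10.6 kcal/mol: a move by +3.2 kcal/mol. For that change the class's median is +3.3 kcal/mol over 376 steps computed alike; eight of ten lie between +2.8 kcal/mol and +3.8 kcal/mol; this step lies inside that span. For a next step of this class computed alike, add the class's median to its barrier at B3LYP-D3(BJ)/def2-SVP and allow 0.5 kcal/mol either way for the barrier at ωB97M-V/def2-TZVP: in the class itself that held for eight of ten or more of the steps. If nothing is added, this step's barrier at B3LYP-D3(BJ)/def2-SVP is 3.2 kcal/mol off the one at ωB97M-V/def2-TZVP; the class's median added gives a sum of 10.7 kcal/mol, 0.1 kcal/mol away: within the allowance. This step is one of the 376 steps counted.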